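Let us put the reactant on the board, `C[C:8](C)([CH:6]=O)[C:3](N)=[O:7]`, and simply read it. C8 is a quaternary carbon. It carries two methyl groups, the formyl carbon C6 and the amide carbon C3. C3 in turn bears the amino group and is doubly bonded to O7. C6 has one hydrogen and its own carbonyl oxygen, which takes no part in what we are about to draw.

Now the product, `C[C:8](C)=[C:3](N)[O:7][CH:6]=O`. The formyl group has left C8 and sits on O7, so we have a formate ester of an enol that still holds the amino group on C3. Bond by bond: C6-O7 forms, and C8-C6 breaks. C3-C8 rises to a double bond. C3-O7 drops to a single bond. Written as one line, the step is `C[C:8](C)([CH:6]=O)[C:3](N)=[O:7]>>C[C:8](C)=[C:3](N)[O:7][CH:6]=O`.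

What does the formyl carbon have to do on the way? It has to let go of C8 and take hold of O7, and these two atoms are joined through C3. At the saddle point the reacting atoms C6, C8, C3 and O7 form a ring of four atoms. The saddle point and the minima on both sides of it were optimised at B3LYP-D3(BJ)/def2-SVP, and every other level we write down is a single point on those structures.

Two questions are open, then. How high is the barrier for such a shift of a formyl group from carbon to oxygen? And how far does that number differ when we change the level?

Before any energy goes on the board, our convention: what follows is electronic energy at B3LYP-D3(BJ)/def2-SVP in the gas phase wherever nothing else is named, with each barrier counted from the minimum at the reactant end of the path. For the climb itself the calculation finds a 51.6 kcal/mol barrier in electronic energy above the minimum at the reactant end of the path at B3LYP-D3(BJ)/def2-SVP in the gas phase. On the product side of the path we have a reaction energy in electronic energy between the minima at the two ends of the path at B3LYP-D3(BJ)/def2-SVP in the gas phase that comes to 15.1 kcal/mol.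

What do the single points on these structures give, taken one name after another? Here we get a 51.0 kcal/mol barrier in electronic energy above the minimum at the reactant end of the path at B3LYP/def2-SVP//B3LYP-D3(BJ)/def2-SVP in the gas phase, and beside it a reaction energy in electronic energy between the minima at the two ends of the path at B3LYP/def2-SVP//B3LYP-D3(BJ)/def2-SVP in the gas phase that comes to 13.4 kcal/mol. As we note beside it, in electronic energy in the gas phase, the change from B3LYP-D3(BJ)/def2-SVP to B3LYP/def2-SVP//B3LYP-D3(BJ)/def2-SVP moves the barrier, counted from the minimum at the reactant end of the path, by 0.7 kcal/mol, which counts as about the same.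

We move one line down the board. The single points yield a 53.5 kcal/mol barrier in electronic energy above the minimum at the reactant end of the path at M06-2X/def2-TZVP//B3LYP-D3(BJ)/def2-SVP in the gas phase, along with a reaction energy in electronic energy between the minima at the two ends of the path at M06-2X/def2-TZVP//B3LYP-D3(BJ)/def2-SVP in the gas phase that comes to 14.6 kcal/mol. As for the shift, in electronic energy in the gas phase, the change from B3LYP-D3(BJ)/def2-SVP to M06-2X/def2-TZVP//B3LYP-D3(BJ)/def2-SVP raises the barrier, counted from the minimum at the reactant end of the path, by 1.9 kcal/mol.

One line of the board is still empty. We write down a 53.8 kcal/mol barrier in electronic energy above the minimum at the reactant end of the path at ωB97M-V/def2-TZVP//B3LYP-D3(BJ)/def2-SVP in the gas phase, and for the two ends of the path a reaction energy in electronic energy between the minima at the two ends of the path at ωB97M-V/def2-TZVP//B3LYP-D3(BJ)/def2-SVP in the gas phase that comes to 16.9 kcal/mol. As for this shift, in electronic energy in the gas phase, the change from B3LYP-D3(BJ)/def2-SVP to ωB97M-V/def2-TZVP//B3LYP-D3(BJ)/def2-SVP raises the barrier, counted from the minimum at the reactant end of the path, by 2.2 kcal/mol.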